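What could the forecaster see, and what was hidden? It saw two drawn molecules, the list of bonds that change, and the method; it saw no energy, no length and no bond order. To fix the names: partner A is `C[CH:9]=[O:6]`, which bears O6 and C9, and partner B is `C[CH:2]([CH3:4])[O:7]O`, which bears H4, C2, C4 and O7. The whole change, as drawn, is `C[CH:9]=[O:6].C[CH:2]([O:7]O)[CH3:4]>>C[CH:2]=[CH2:4].C[CH:9]([OH:6])[O:7]O`.

What can anyone read off these drawings? O7-C9 forms and H4-O6 forms, while C4-H4 breaks and C2-O7 breaks. The hydroperoxy group moves from C2 to C9, and H4 moves from the methyl carbon C4 to the oxygen O6. The two products are `[CH2:4]=[CH:2]C` and `C[CH:9]([OH:6])[O:7]O`. The reacting atoms H4, C4, C2, O7, C9 and O6 close a ring of six atoms at the transition state.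

How did the forecast go from there? The forecaster reasoned that a hydrogen moving from carbon to oxygen while a heavy-atom bond migrates should be costly. It reasoned that the carbonyl group would have to pyramidalise while a poorly polarisable bond to hydrogen is stretched. It thought that O7 would leave a saturated carbon with scant anionic stabilisation. The methyl group on C2 and the second peroxide oxygen were expected to help, though not dramatically. For the geometry, the forecaster pictured the hydrogen about midway in its transfer to O6. The new bond from O7 to C9 was expected to trail, since the carbonyl carbon would have to pyramidalise beforehand. The forecaster judged that the reaction energy should be close to neutral and that the bond changes should be synchronous. From these two points it inferred a central transition state.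

What has to be known to test the geometry? The distances in the ring at the saddle point come before anything else. For the heavy-atom bond the optimised structure has an O7-C9 distance of 1.60 Å at the transition state, against an O7-C9 distance of 1.42 Å at the product end of the path. On that distance, the blind forecast of 1.95 Å for O7-C9 at the transition state came out 0.35 Å too long. And where is the hydrogen? The calculation places it with an H4-O6 distance of 1.38 Å and a C4-H4 distance of 1.28 Å. The forecast of 1.30 Å for H4-O6 came out 0.08 Å too short, which counts as a hit. The leaving bond shows a C2-O7 distance of 2.01 Å.

Lengths alone do not say how much of each bond is there, and a scale is needed: by bond order is meant the Wiberg bond order in the IAO basis, by charge the IAO charge, at B3LYP-D3(BJ)/def2-SVP. On that scale O7-C9 has made 74% of its change in bond order at the transition state, and C2-O7 has made 62% of its change in bond order. For the two bonds to hydrogen, C4-H4 has made 44% of its change in bond order, and H4-O6 has made 39% of its change in bond order. The guess that O7-C9 would trail did not hold: on this scale it is the furthest along. Where does that leave the four bonds as a group? In the computed structure the four forming and breaking bonds have made 55% of their change in bond order on average, with a synchronicity of 0.84 at the transition state. In bond order, the changes are less synchronous than the forecaster expected. As to the place of the saddle point on the path, the blind forecast that the transition state would be central holds: this is a central transition state.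

What does it cost to bring each partner into this shape? A convention must stand before any energy: energies are given in electronic energy at ωB97M-V/def2-TZVP//B3LYP-D3(BJ)/def2-SVP in the gas phase, unless something else is named, and a barrier is counted from the complex of the two partners. Splitting the climb into its parts, the 24.2 kcal/mol of electronic energy to distort partner A, the 52.9 kcal/mol of electronic energy to distort partner B and the electronic interaction energy of -36.6 kcal/mol between them add up to the barrier of 40.5 kcal/mol in electronic energy above the separated molecules at B3LYP-D3(BJ)/def2-SVP in the gas phase. How do the two ends of the path compare? The calculation finds a reaction energy of 10.2 kcal/mol in electronic energy between the minima at the two ends of the path at ωB97M-V/def2-TZVP//B3LYP-D3(BJ)/def2-SVP in the gas phase. At this level and between these minima, the reaction is more uphill than the forecaster's guess of close to neutral. How high, finally, is the climb from the complex? The computed answer is a barrier of 56.4 kcal/mol in electronic energy above the complex of the two partners at ωB97M-V/def2-TZVP//B3LYP-D3(BJ)/def2-SVP in the gas phase. Against this number, the blind forecast of 44.0 kcal/mol for the barrier in electronic energy above the complex of the two partners at ωB97M-V/def2-TZVP//B3LYP-D3(BJ)/def2-SVP in the gas phase came out 12.4 kcal/mol too low.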